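On seeing the structures, the forecaster thought of a formyl group handed from nitrogen to the terminal carbon of the alkyne. What do the drawings themselves say? The reactant is `C[N:6]([C:5]#[CH:7])[CH:9]=O`, the product `C[N:6]=[C:5]=[CH:7][CH:9]=O`. In the reactant the formyl carbon C9 is bonded to N6. In the product it is bonded to C7. So C9-N6 breaks and C9-C7 forms, and the reacting atoms N6, C5, C7 and C9 make a ring of four atoms at the saddle point.

How high should the barrier be? The forecaster reasoned that the nitrogen lone pair feeds into the alkyne and makes the terminal carbon nucleophilic toward the carbonyl carbon. It reasoned that a lone pair on the carbonyl oxygen could ease the reorganisation. Against that, the forecaster argued that the small ring is costly and that the conjugation of nitrogen with both the alkyne and the formyl group would be given up at the transition state. From these opposing points the forecaster inferred its figure for the barrier.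

Where should the formyl carbon stand? The forecaster judged the breaking bond to be a strong one of amide type, so it expected that bond to be stretched beyond its normal length. It reasoned that the new bond goes to a carbon that begins at a distance, so that bond should still be long. The forecaster pictured the carbonyl carbon between nitrogen and carbon, somewhat closer to nitrogen. With both bonds partly changed, the transition state was expected to be central.

What has to be known about the geometry? The two distances to C9. The calculation gives C9-C7 at 2.14 Å and C9-N6 at 2.01 Å at the transition state.

A distance alone does not tell how much bonding is there, and a convention is needed for that: charges are IAO charges and bond orders are Wiberg bond orders in the IAO basis, at B3LYP-D3(BJ)/def2-SVP on the data set's geometries. The calculation gives a bond order of 0.31 for C9-C7 at the transition state and a bond order of 0.36 for C9-N6. What share of its change has each bond made? On that count C9-C7 has made 25% of its change in bond order, and C9-N6 has made 71% of its change in bond order. On the two bonds set side by side: at the transition state, C9-N6 is further along than C9-C7. For the pair as a whole, on average the two forming and breaking bonds stand at 48% of their change in bond order at the transition state. The two bonds of the nitrogen-carbon-carbon chain have their own entries, namely a bond order of 1.40 for N6-C5 and a bond order of 2.20 for C7-C5. How is charge spread over the three atoms that exchange partners? The calculation puts C9 with a charge of 0.33 e, N6 with a charge of -0.32 e and C7 with a charge of -0.35 e.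

Before any energy, the sceptic asks what kind of energy it is and whose. On the convention: barriers are counted from the reactant as the data set optimised it on its own; unless something else is named they are given in electronic energy, in the gas phase, at B3LYP-D3/TZVP. The saddle point and the energies, at B3LYP-D3/TZVP, come from the RGD1 data set, which assigned the saddle point to this reaction with a trained classifier and reports no path followed from it at a DFT level; ours, on the data set's geometries, are the bond orders and charges, at B3LYP-D3(BJ)/def2-SVP.

How high is the climb? The calculation gives a 61.4 kcal/mol barrier in electronic energy at B3LYP-D3/TZVP in the gas phase (above the reactant as the data set optimised it on its own). How do the two sides compare? The calculation gives a reaction energy in electronic energy at B3LYP-D3/TZVP in the gas phase (between the molecules of the two sides, each as the data set optimised it on its own) that comes to -11.8 kcal/mol. For the way back it gives a 73.2 kcal/mol reverse barrier in electronic energy at B3LYP-D3/TZVP in the gas phase (above the product as the data set optimised it on its own).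

Now the verdicts, item by item. On the new bond: the blind forecast of 2.10 Å for C9-C7 at the transition state was 0.04 Å too short, which counts as a hit. On the breaking bond: the forecast of 1.78 Å for C9-N6 was 0.23 Å too short. On the place of the saddle point: the blind forecast that the transition state would be central holds: the saddle point is central. On the height: the blind forecast of 36.0 kcal/mol for the barrier in electronic energy at B3LYP-D3/TZVP in the gas phase (above the reactant as the data set optimised it on its own) was 25.4 kcal/mol too low.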